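Which bonds have to be made and broken in `Fc1ccccc1[C:1](=[S:9])[O:4][c:3]1ccccc1>>Fc1ccccc1[C:1]([S:9][c:3]1ccccc1)=[O:4]`? C3-S9 has to form and C3-O4 has to break. The step drawn here, read from left to right, is a 1,3 shift of an aryl group from oxygen to sulfur in O-aryl thiono compounds.

Start with the reactant, and take C1 as your point of reference. What does C1 carry? It has a double bond to S9, a single bond to O4, and a bond to a benzene ring. That ring has a fluorine on the ring carbon right next to the point of attachment, ortho to the bond that joins the ring to C1. What does S9 carry? You will find C1 as its sole neighbour: S9 is a terminal thiocarbonyl sulfur. O4 has two neighbours, C1 and C3. And C3? It is a ring carbon of a phenyl group, and that second ring has no substituent at all.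

Now read the reacting atoms as a chain: S9, C1, O4, C3. The bond to be made joins the two ends of this chain, and the bond to be broken is the last link in it. What changes at C1? C1-S9 drops to a single bond, and O4-C1 rises to a double bond.

What is new in the product? You now have a thioester: S9 bears C1 and the phenyl carbon C3, and O4 is a carbonyl oxygen with C1 as its sole neighbour.

Harmonic frequencies, geometries and energies all come from B3LYP-D3(BJ)/def2-SVP; an ideal gas, 1 atm, 298.15 K; both barriers are heights above the reactant at its lowest located minimum; throughout this class one molecule passes through the saddle point. Zero-point energy, thermal enthalpy and entropy all change on the way up; the first two changes, and minus the temperature times the third, make the electronic barrier a free energy of activation. -0.4 kcal/mol: that is the correction of this step, whose barrier is 40.6 kcal/mol in electronic energy and 40.2 kcal/mol in free energy. Four in five corrections among 253 counted steps of this class fall between -1.8 kcal/mol and -0.4 kcal/mol; the median is -1.1 kcal/mol; the step told here lies at the upper end of that range. Once 1.1 kcal/mol was taken off, the electronic barrier came within the margin, 0.7 kcal/mol, of the barrier in free energy in at least four of five counted steps; estimate a further step likewise. Checked on this step itself: 39.5 kcal/mol from the rule, 40.2 kcal/mol from the calculation, a distance of 0.7 kcal/mol, inside the margin.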